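Let us look at what sits on the reacting atoms of `C/[N+:2]([CH2-:6])=[CH:4]/C.CCOC(=O)C[C:1]#[CH:5]>>CCOC(=O)C[C:1]1=[CH:5][CH2:6][N:2](C)[C@H:4]1C`. The azomethine ylide `[CH2-:6]/[N+:2](C)=[CH:4]\C` has a methyl group on C4 and another on N2, and C6 is a bare methylene end. The alkyne `[CH:5]#[C:1]CC(=O)OCC` has a hydrogen on C5 and a methylene group on C1. Two bonds form, C4-C1 and C6-C5. The second member has the same ylide and the alkyne `[CH:5]#[C:1]CCOC`. There too C1 bears a methylene group. That methylene carries the ester group in the ethoxycarbonyl member and a further methylene with the ether oxygen on it in the methoxymethyl member. So the change sits further off, not on C1 but on the methylene joined to it.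

The forecaster reasoned that the barrier would hang on how well the alkyne takes up density from the ylide. The forecaster expected the ester group to pull some density out of the triple bond through its one methylene. The forecaster thought the ether oxygen would do next to nothing at its distance. The forecaster also pictured a small attractive contact between the ester oxygen and N2 that the ether oxygen would reproduce less well. The forecaster concluded that the ethoxycarbonyl member would have the lower barrier, and that the saturated linkers would keep the margin small.

Here the level is ωB97M-V/def2-TZVP//B3LYP-D3(BJ)/def2-SVP in the gas phase, energies are told in electronic energy and a barrier is measured from the separated molecules, save where something else is named. Now the order of the two members. The blind forecast that the ethoxycarbonyl member would have the lower barrier holds: the barrier in electronic energy above the separated molecules at ωB97M-V/def2-TZVP//B3LYP-D3(BJ)/def2-SVP in the gas phase for the methoxymethyl member, 2.2 kcal/mol, is higher than that for the ethoxycarbonyl member, -0.4 kcal/mol. In the calculation, the barrier in electronic energy above the separated molecules at ωB97M-V/def2-TZVP//B3LYP-D3(BJ)/def2-SVP in the gas phase of the ethoxycarbonyl member lies 2.6 kcal/mol below that of the methoxymethyl member. The blind forecast of 1.5 kcal/mol for the gap by which the ethoxycarbonyl member would lie below the other, both barriers taken in electronic energy above the separated molecules at ωB97M-V/def2-TZVP//B3LYP-D3(BJ)/def2-SVP in the gas phase, came out 1.1 kcal/mol too small, which counts as a hit.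

Let us go to each transition state, where the reacting atoms form a ring of five atoms. By bond order is meant the Wiberg bond order in the IAO basis, at B3LYP-D3(BJ)/def2-SVP. The varied group hangs from the methylene on C1. The bonds to ask about are C4-C1 and then C6-C5. C6-C5 and C4-C1 are about equally far along at the transition state of the ethoxycarbonyl member, and at the transition state of the methoxymethyl member, C6-C5 and C4-C1 are about equally far along. The transition state is early in both members. Setting the two members side by side, the two members are about the same in the mean share of their change in bond order that the two forming bonds have made, the share of its change in bond order that C4-C1 has made, the share of its change in bond order that C6-C5 has made and the synchronicity, all at the transition state.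

The step ends at `CCOC(=O)CC1=CCN(C)[C@H]1C` and `COCCC1=CCN(C)[C@@H]1C`, and the reaction energy in electronic energy between the separate, relaxed molecules of the two sides at ωB97M-V/def2-TZVP//B3LYP-D3(BJ)/def2-SVP in the gas phase for the methoxymethyl member, -85.1 kcal/mol, is higher than that for the ethoxycarbonyl member, -87.8 kcal/mol. In the calculation a second pair of barriers stands beside these: the barrier in electronic energy above the separated molecules at B3LYP-D3(BJ)/def2-SVP in the gas phase for the ethoxycarbonyl member, -3.6 kcal/mol, is lower than that for the methoxymethyl member, -0.4 kcal/mol.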